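Let us put the step on the board: `Br[c:4]1o[cH:9][cH:2][cH:7]1.CC(=O)OC[CH:5]=[O:1]>>CC(=O)OC[C@@H:5]1[C@@:4]2(Br)O[C@H:9]([CH:2]=[CH:7]2)[O:1]1`. We start with what sits where. In the five-membered ring of `Br[c:4]1[cH:7][cH:2][cH:9]o1`, bromine sits on C4, next to the ring oxygen. C9 is bonded to that same oxygen and carries a hydrogen, and C7 and C2 between them carry a hydrogen each. In `CC(=O)OC[CH:5]=[O:1]`, C5 carries a hydrogen and the acetoxymethyl group, and it is double-bonded to O1.

Two bonds form, C4-C5 and C9-O1. C5-O1 drops to a single bond, C4-C7 and C2-C9 each drop to a single bond, and C7-C2 rises to a double bond. That gives us `CC(=O)OC[C@H]1O[C@H]2C=C[C@]1(Br)O2`.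

The step drawn here, read from left to right, is a hetero-Diels-Alder reaction of a diene with a heterodienophile.

The transition state here is the endo one, and its reacting atoms form a ring of six. So what do we mean when we say "the barrier" of this saddle point? How high is it? From which zero do we count it? What becomes of the number when we change the method on the same geometries? And where does the step end?

One convention for the board: unless the sentence names something else, read every energy as electronic energy at ωB97M-V/def2-TZVP on geometries from B3LYP-D3(BJ)/def2-SVP in the gas phase and every barrier as measured from the separated molecules. For this saddle point the calculation gives a 20.8 kcal/mol barrier above the separated molecules, in electronic energy at ωB97M-V/def2-TZVP//B3LYP-D3(BJ)/def2-SVP in the gas phase.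

The two molecules can also meet in a complex on the way in. What does the climb look like from that minimum? Here we have a 26.1 kcal/mol barrier above the complex of the two partners, in electronic energy at ωB97M-V/def2-TZVP//B3LYP-D3(BJ)/def2-SVP in the gas phase.

Let us now lay the two zeros side by side on the method that made the geometries. Counted from the complex of the two partners the barrier in electronic energy at B3LYP-D3(BJ)/def2-SVP in the gas phase is 7.8 kcal/mol higher than counted from the separated molecules. Keep basis-set superposition in mind: with a double-zeta basis, partners that sit close use each other's basis functions, so the complex and the saddle point both come out a few kcal/mol too low relative to the separated molecules.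

Now we hold the structures still and change only the method. Level after level on the same structures (the saddle point and the minima on both sides, from B3LYP-D3(BJ)/def2-SVP), the barrier in electronic energy above the separated molecules in the gas phase reads 18.2 kcal/mol at B3LYP-D3(BJ)/def2-SVP, 26.2 kcal/mol at B3LYP/6-31G(d), 17.9 kcal/mol at M06-2X/6-31G(d) and 20.8 kcal/mol at ωB97M-V/def2-TZVP.

We take the shifts one at a time. With B3LYP-D3(BJ)/def2-SVP as the reference, B3LYP/6-31G(d)//B3LYP-D3(BJ)/def2-SVP gives a barrier, counted from the separated molecules, that is 8.0 kcal/mol higher, in electronic energy in the gas phase. Next on the board, with B3LYP-D3(BJ)/def2-SVP as the reference, M06-2X/6-31G(d)//B3LYP-D3(BJ)/def2-SVP moves the barrier, counted from the separated molecules, by no more than 0.3 kcal/mol, in electronic energy in the gas phase: the two values count as about the same.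

Where does the step lead, with the minimum at the reactant end as a starting point of its own? We find a reaction energy that comes to 8.1 kcal/mol between the minima at the two ends of the path, in electronic energy at B3LYP-D3(BJ)/def2-SVP in the gas phase. The step closes with a reaction energy that comes to 2.0 kcal/mol between the minima at the two ends of the path, in electronic energy at ωB97M-V/def2-TZVP//B3LYP-D3(BJ)/def2-SVP in the gas phase.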